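`C/[C:4](C1CCCC1)=[S+:7]\[O-:5].FC(F)(F)[C:2]#[CH:6]>>C[C@:4]1(C2CCCC2)[S:7][O:5][CH:6]=[C:2]1C(F)(F)F`

`CC(C)C/[C:4](C)=[S+:7]/[O-:5].FC(F)(F)[C:2]#[CH:6]>>CC(C)C[C@@:4]1(C)[S:7][O:5][CH:6]=[C:2]1C(F)(F)F`

The two reactions shown share their class: either one, taken from left to right as drawn, is a 1,3-dipolar cycloaddition of a sulfine (a thiocarbonyl oxide) to an alkyne.

The one change between the two is the group on C4: a cyclopentyl group in the cyclopentyl member, an isobutyl group in the isobutyl member. Two molecules stand on the left-hand side of each reaction. One is the sulfine, with C4 double-bonded to S7, S7 bonded to O5, a positive charge drawn on S7 and a negative one on O5; C4 also carries a methyl group. The other is the same alkyne in both members, with a trifluoromethyl group on C2, a hydrogen on C6, and C2 triple-bonded to C6. One molecule stands on the right-hand side: a neutral five-membered ring of C4, S7, O5, C6 and C2. Two bonds form, C4-C2 and O5-C6. C4-S7 drops to a single bond, C2-C6 is drawn as a double bond on the right-hand side, and the drawn charges on S7 and O5 are gone. The changed group sits directly on C4, an atom whose bonds change, on both sides: on the left-hand side on the sulfine carbon, on the right-hand side on the ring carbon bonded to S7 and C2. The cyclopentyl group joins C4 through a carbon of its own ring, the isobutyl group through its methylene end.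

Neither the kind of energy nor the medium changes: each number is an electronic reaction energy in the gas phase; one definition serves both members: right-hand side less left-hand side, taken between the separate, relaxed molecules of the two sides; the same structures, those optimised at B3LYP-D3(BJ)/def2-SVP, are used at both levels; which member has the lower, that is the more negative, reaction energy is said only for differences above 1.0 kcal/mol.

At B3LYP-D3(BJ)/def2-SVP the cyclopentyl member shows a reaction energy of -71.9 kcal/mol, the isobutyl member one of -67.0 kcal/mol: the cyclopentyl member is lower in reaction energy by 4.9 kcal/mol.

At B3LYP-D3(BJ)/def2-TZVP the reaction energy of the cyclopentyl member is -51.1 kcal/mol and that of the isobutyl member -46.5 kcal/mol; the cyclopentyl member's reaction energy is the lower of the two, by 4.6 kcal/mol.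

Run the isobutyl member's reaction forwards and the cyclopentyl member's backwards, on paper: the energy of that exchange is the isobutyl member's reaction energy less the cyclopentyl member's.

As the level changes, the cyclopentyl member's reaction energy shifts by +20.8 kcal/mol, the isobutyl member's by +20.5 kcal/mol: the difference goes from +4.9 kcal/mol to +4.6 kcal/mol, a change of 0.3 kcal/mol.

Within the class (617 counted pairs from 500 reactions), signs aside, the median is 18.9 kcal/mol for a reaction energy's shift and 0.6 kcal/mol for a difference's change, and 1.3 kcal/mol bounds the change in eight pairs out of ten; of 470 pairs with a lower member at B3LYP-D3(BJ)/def2-SVP, that member is still the lower at B3LYP-D3(BJ)/def2-TZVP in 422, the other one in none, and the call is too close in 48; the pairs counted for the class include this pair.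

For one more pair from the class, estimate the difference at B3LYP-D3(BJ)/def2-TZVP by the one at B3LYP-D3(BJ)/def2-SVP; eight times out of ten the two lie within 1.3 kcal/mol; of the 470 ranked pairs the ranking survives in 422; one reaction energy alone shifts by 18.9 kcal/mol in the median, at least double the 0.6 kcal/mol of a difference; agreement between the two settings is counted; the accuracy of either level is a separate matter.

The rule, applied to this pair, misses by 0.3 kcal/mol, within the 1.3 kcal/mol allowed; the ranking is the same both times: the cyclopentyl member lies lower at B3LYP-D3(BJ)/def2-SVP and at B3LYP-D3(BJ)/def2-TZVP.

How often such an estimate holds was counted on some computed cases of the class; for further cases it may hold less often.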